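At the reactant end of the path stand two molecules with their reacting atoms labelled, and the reaction as drawn is `O=[C:9]=[C:4](F)F.CCCC[C:6]#[CH:5]>>CCCC[C:6]1=[CH:5][C:9](=O)[C:4]1(F)F`. The step drawn here, read from left to right, is a [2+2] cycloaddition of a ketene with an alkyne to a cyclobutenone.

On the left, C9 carries the oxygen and is joined by a double bond to C4, which bears the two fluorine atoms. In the alkyne, C5 carries the hydrogen, C6 carries the butyl chain, and C5-C6 is a triple bond. Two bonds form, C4-C6 and C9-C5. C4 joins C6, the carbon with the chain, and C9 joins C5, the carbon with the hydrogen. On the right, C4-C9 is drawn as a single bond and C5-C6 as a double bond. C4 keeps both fluorine atoms, C9 keeps its oxygen, C6 keeps the butyl chain and C5 keeps its hydrogen. The product holds a four-membered ring that carries the carbonyl group, the two fluorine atoms and the butyl chain.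

To follow these atoms along the path, the text needs energies and bond orders. Here the level is B3LYP-D3(BJ)/def2-SVP in the gas phase, energies are told in electronic energy and a barrier is measured from the complex of the two partners, save where something else is named. For the bonds, the bond orders are of Wiberg's kind, in the IAO basis.

Where does the transition state lie? The transition state lies at 17% of the stretch of the path in which the bonds change. The atoms to look at there are the two pairs that must join, C4 with C6 and C9 with C5: the point at 17% of the stretch of the path in which the bonds change has an electronic energy at B3LYP-D3(BJ)/def2-SVP in the gas phase of 5.6 kcal/mol above the complex of the two partners, with 2.81 Å for C4-C6 (bond order 0.07), 1.98 Å for C9-C5 (0.34). For the climb the calculation finds a barrier that comes to 5.6 kcal/mol in electronic energy above the complex of the two partners at B3LYP-D3(BJ)/def2-SVP in the gas phase. Beside it stands a barrier that comes to 8.5 kcal/mol in electronic energy above the complex of the two partners at ωB97M-V/def2-TZVP//B3LYP-D3(BJ)/def2-SVP in the gas phase.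

How far have the two forming bonds come at the transition state? The two forming bonds have made 20% of their change in bond order at the transition state, on average: by that measure (under 40% early, over 60% late) it is early; where it lies on the way, in per cent of the stretch, is another measure. Which of the two has come further there? C9-C5 is further along than C4-C6 at the transition state.

Do C4-C6 and C9-C5 change together or one after the other? Along the path C4-C6 lags behind C9-C5. In figures along the stretch, C9-C5 reaches half of its change at 23% of the stretch of the path in which the bonds change, and C4-C6 reaches half of its change at 65% of that stretch. The path runs in two stages through a single transition state, with no minimum between them.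

The pair to look at now is C4 and C6, with C9 and C5 beside it: the point at 74% of the stretch of the path in which the bonds change has an electronic energy at B3LYP-D3(BJ)/def2-SVP in the gas phase of 13.5 kcal/mol below the complex of the two partners, with 2.10 Å for C4-C6 (bond order 0.60), 1.51 Å for C9-C5 (0.94). At 74% of that stretch the path is not yet at its end: the energy there lies 56.0 kcal/mol above the minimum at the product end of the path. The step as drawn has a reaction energy that comes to -69.5 kcal/mol in electronic energy between the minima at the two ends of the path at B3LYP-D3(BJ)/def2-SVP in the gas phase.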